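Follow the step `ClC(Cl)(Cl)[C:7]([O:4][C@@H:9](c1cccnc1)[CH:6]=[CH2:3])=[NH:2]>>ClC(Cl)(Cl)[C:7](=[O:4])[NH:2][CH2:3]/[CH:6]=[CH:9]\c1cccnc1` along its path, and state which bonds change, in what sequence, and how high the barrier lies.

C9 carries a pyridine ring and one hydrogen, and it is bonded to O4 and to C6. C6 is doubly bonded to C3, the methylene end of the alkene. C7 carries the trichloromethyl group, is singly bonded to O4 and is doubly bonded to N2, which bears one hydrogen. As drawn, N2-C3 forms and O4-C9 breaks. C7-O4 rises to a double bond and N2-C7 drops to a single bond. C9-C6 rises to a double bond and C6-C3 drops to a single bond.

As drawn, from left to right, this step is a [3,3]-sigmatropic rearrangement of an allylic imidate to an amide (the Overman type).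

From the structures, one would expect a single transition state with no intermediate. The forecaster reasoned that O4-C9 would be the weaker link, since its breaking would give a carbonyl at C7 and would place incipient positive charge on C9. The forecaster argued that the aryl ring and the developing allyl system should stabilise that charge. The trichloromethyl group was thought to encourage the loosening of O4-C9. Attack of N2 on C3 would then lag behind. The forecaster concluded that the strong energy release and the advanced loosening should give a central transition state. The aryl group at the breaking end should make the barrier lower than in a simple alkyl case.

The bond orders are of Wiberg's kind, in the IAO basis. In what comes next, the setting, unless another is named: electronic energy, B3LYP-D3(BJ)/def2-SVP, the gas phase, with a barrier measured from the minimum at the reactant end of the path.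

How many stages does the path have? The blind forecast that the path would run in one stage holds: the path has a single stage.

At the saddle point, N2, C7, O4, C9, C6 and C3 form a ring of six atoms, a chair. Where on the path does that saddle point lie? 41% of the stretch of the path in which the bonds change lies before the transition state.

The bonds to watch are N2-C3 and O4-C9. 41% of the way along the stretch of the path in which the bonds change, the electronic energy at B3LYP-D3(BJ)/def2-SVP in the gas phase lies 26.5 kcal/mol above the minimum at the reactant end of the path; N2-C3 measures 2.33 Å (bond order 0.22), O4-C9 measures 2.02 Å (0.34).

How far have the bond changes come at this point? The blind forecast that the transition state would be central holds: judged by how far the bond changes have come at the transition state, 42% on average (under 40% early, over 60% late), the transition state is central; the per cent of the stretch says where it lies on the way, which is another measure.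

Do the two bonds change together or one after the other? The blind forecast that O4-C9 would change before N2-C3 along the path holds: along the path O4-C9 changes before N2-C3. O4-C9 reaches half of its change at 33% of the stretch of the path in which the bonds change, and N2-C3 reaches half of its change at 62% of that stretch.

How high is the climb? The calculation finds a barrier that comes to 34.5 kcal/mol in electronic energy above the minimum at the reactant end of the path at ωB97M-V/def2-TZVP//B3LYP-D3(BJ)/def2-SVP in the gas phase. The path itself has a barrier that comes to 26.5 kcal/mol in electronic energy above the minimum at the reactant end of the path at B3LYP-D3(BJ)/def2-SVP in the gas phase. The blind forecast of 27.0 kcal/mol for the barrier in electronic energy above the minimum at the reactant end of the path at B3LYP-D3(BJ)/def2-SVP in the gas phase proved 0.5 kcal/mol too high, which counts as a hit.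

The next point again concerns N2-C3 and O4-C9. 75% of the way along the stretch of the path in which the bonds change, the electronic energy at B3LYP-D3(BJ)/def2-SVP in the gas phase lies 15.2 kcal/mol above the minimum at the reactant end of the path; N2-C3 measures 1.89 Å (bond order 0.67), O4-C9 measures 2.33 Å (0.08).

From the point at 75% of that stretch the energy has 38.2 kcal/mol yet to fall to the minimum at the product end of the path. The step has a reaction energy of -23.0 kcal/mol in electronic energy between the minima at the two ends of the path at B3LYP-D3(BJ)/def2-SVP in the gas phase.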